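Which bonds have to be made and broken in `CC/[N:2]=[C:3](\C)[N:6](C(C)C)[C:7](C)=O>>CC[N:2](/[C:3](C)=[N:6]/C(C)C)[C:7](C)=O`?

The step drawn here, read from left to right, is a 1,3-shift of an acyl group between the two nitrogens of an amidine. The bond to make is C7-N2, and the bond to break is C7-N6.

What does the reactant hold at the reacting atoms? N2 carries an ethyl group and is joined to C3 by a double bond. C3 carries a methyl group and a single bond to N6. N6 carries an isopropyl group and the acetyl group, whose carbonyl carbon is C7. C7 bears a methyl group and a doubly bonded oxygen. Across the double bond as drawn, the ethyl group on N2 stands trans to N6.

Are there rings or formal charges to keep track of? Neither side of the reaction as drawn has a ring, and neither carries a formal charge. The two molecules are isomers, built from the same atoms.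

What is new in the product? C7-N2 is the new bond, and the acetyl group now stands on N2 beside the ethyl group. N6-C3 rises to a double bond, and C3-N2 drops to a single bond. N6 now bears the isopropyl group and that double bond, and across it as drawn the isopropyl group stands trans to N2. The methyl group on C3 and the methyl group and oxygen on C7 stay where they were.

Barriers from the reactant at its lowest located minimum, in electronic energy, in the gas phase, on geometries optimised at B3LYP-D3(BJ)/def2-SVP.

From B3LYP-D3(BJ)/def2-SVP to ωB97M-V/def2-TZVP this step's barrier goes from 27.0 kcal/mol to 28.1 kcal/mol: by +1.1 kcal/mol.

The class's own record, 68 steps computed alike: a median move of +1.3 kcal/mol, eight of ten from +0.6 kcal/mol to +2.0 kcal/mol: this step lies inside that span.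

For a next step of this class computed alike: add the class's median to the barrier at B3LYP-D3(BJ)/def2-SVP and allow for 0.7 kcal/mol: in eight of ten or more of these steps the sum lay that near the barrier at ωB97M-V/def2-TZVP.

On this step itself 27.0 kcal/mol with the median added gives 28.3 kcal/mol, 0.2 kcal/mol from the 28.1 kcal/mol at ωB97M-V/def2-TZVP: within that allowance; with nothing added the two barriers lie 1.1 kcal/mol apart; this step is one of the 68 steps counted.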